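`c1cc([C+]([CH:6]=[CH2:1])[CH:3]=[CH2:5])co1>>c1cc(C2=[CH:3][CH2:5][CH2:1][CH+:6]2)co1`

`FC(F)[C+]([CH:6]=[CH2:1])[CH:3]=[CH2:5]>>FC(F)C1=[CH:3][CH2:5][CH2:1][CH+:6]1`

As drawn, from left to right, either reaction is a 4 pi electrocyclic ring closure of a pentadienyl cation.

The 3-furyl member and the difluoromethyl member differ at one spot: the group on the central carbon of the cation. In the 3-furyl member that group is a furan ring, joined through a ring carbon that has no bond to the ring oxygen; in the difluoromethyl member it is the difluoromethyl group. The rest of the two drawings is the same. Each starting molecule is a chain of five carbons with the formal positive charge on the middle one and a vinyl arm on either side. One arm runs from C6 to C1, the other from C3 to C5, and C1 and C5 are the methylene ends. In both reactions these two ends join: C1-C5 forms and closes the chain into a ring. C1-C6 drops to a single bond, and C3-C5 drops to a single bond. The changed group stays on the central carbon, which is neither end of the new bond. C3 and C6 are its neighbours; C1 and C5 are two bonds away from it. Each product has a five-membered carbon ring. There, the ring carbon with the group is double-bonded to C3, and the formal positive charge stands on C6.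

Gaps of 1.0 kcal/mol or less are left uncalled; no structure is optimised anew for the other kind of energy: geometries and harmonic frequencies are those of B3LYP-D3(BJ)/def2-SVP; the barriers are given at B3LYP-D3(BJ)/def2-SVP, in the gas phase, all of them; the zero of both barriers is the reactant at its lowest located minimum; the free energies are for 298.15 K, each molecule taken as an ideal gas at 1 atm. The barriers in electronic energy are 16.1 kcal/mol for the 3-furyl member and 6.1 kcal/mol for the difluoromethyl member; the difluoromethyl member's is the lower by 10.0 kcal/mol. In free energy the barrier is 16.0 kcal/mol for the 3-furyl member and 6.2 kcal/mol for the difluoromethyl member: the two lie 9.8 kcal/mol apart, and the difluoromethyl member has the lower barrier. From electronic energy to free energy the 3-furyl member's barrier moves by -0.1 kcal/mol and the difluoromethyl member's by +0.1 kcal/mol; the gap, the difluoromethyl member's barrier less the 3-furyl member's, goes from -10.0 kcal/mol to -9.8 kcal/mol: a move of 0.2 kcal/mol. Over 45 counted pairs, made of 32 reactions of this class, barriers move by 0.1 kcal/mol in the median, gaps by 0.2 kcal/mol, each taken without its sign; in eight of ten pairs the gap moves by 0.7 kcal/mol at most; of the 40 pairs whose gap is called in electronic energy, the order in free energy is the same in 38, the reverse in none and too close to call in 2; this pair is among those counted. For a further pair of this class, what the gap is in electronic energy serves as the estimate in free energy, and eight of ten stay within 0.7 kcal/mol of that; a barrier's own median move, 0.1 kcal/mol, does not exceed a gap's 0.2 kcal/mol; how true the harmonic treatment is lies outside these numbers. Worked on this pair: a move of 0.2 kcal/mol, within the allowance of 0.7 kcal/mol; the order of the two holds, with the difluoromethyl member the lower in electronic energy as in free energy.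

How often such an estimate holds was counted on some computed cases of the class; for further cases it may hold less often.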